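At the reactant end of the path, every bond still has the order drawn on the left of this reaction: `Clc1ccccc1[C:1]1=[CH:8][CH2:9][N:6]=[N:5][CH2:2]1>>Clc1ccccc1[C:1]([CH:8]=[CH2:9])=[CH2:2].[N:6]#[N:5]`. The step drawn here, read from left to right, is a retro-Diels-Alder loss of dinitrogen from a 3,6-dihydropyridazine to a diene. The molecule on the left holds one ring of six atoms, four carbons and two nitrogens, and that ring carries one substituent. Going round the ring from the carbon that bears the substituent, one meets C1, then C8, C9, N6 and N5, then C2, and C2 is joined to C1. A double bond links C1 and C8, another links N5 and N6, and the remaining ring bonds are drawn single. C9 and C2 are methylene carbons, each with two hydrogens: C9 is bonded to N6 and C8, and C2 is bonded to N5 and C1. C8 carries one hydrogen. C1 carries none; it bears the chlorophenyl group, a benzene ring with its chlorine on the carbon next to the one bonded to C1. So of the six ring atoms, only C1 bears a group other than hydrogen.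

Two bonds break, C9-N6 and C2-N5, and each joins a methylene carbon to a nitrogen. Both lie in the ring, so the ring opens and the two nitrogens leave it as one molecule, in which N5-N6 rises to a triple bond. Among the four carbons left behind, C9-C8 rises to a double bond, C1-C2 rises to a double bond, and C8-C1 drops to a single bond. The carbon chain of the product runs C2, C1, C8, C9, with a double bond at each end and a single bond in the middle. C1 keeps the chlorophenyl group, so the aryl group stands on an inner carbon of the diene. The two breaking bonds differ in what stands next to them: the carbon of C2-N5 is bonded to C1, which bears the aryl group, and the carbon of C9-N6 is bonded to C8, which bears hydrogen. C2 and C9 end as the two methylene ends of the diene, and dinitrogen is the second product.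

A bond's progress is the share made of its change in Wiberg bond order from end to end of the path; the energies, electronic, in the gas phase, at B3LYP-D3(BJ)/def2-SVP, count from the minimum at the reactant end of the path. 9.9 kcal/mol is the barrier, -30.4 kcal/mol the reaction energy. The saddle point has C9-N6 at 1.87 Å (bond order 0.56) and C2-N5 at 1.79 Å (bond order 0.61). There the two breaking bonds have come 38% of their way on the mean; in its class, 274 steps computed alike, the median is 38% and eight of ten lie between 35% and 41%: this step lies inside that span. These steps split at their median reaction energy, -31.5 kcal/mol: the more downhill half has its saddle points at a median of 38%, the other half at 39%: within a point of each other: in this class the two halves do not part; this step is of the less downhill half. Three classes, computed alike and ordered by their median reaction energies, each with that median and, behind it, the median of how far the bonds have come at its saddle points: this step's class, 274 steps: -31.5 kcal/mol, 38%; a retro-Diels-Alder loss of an alkene from a bicyclooctadiene to an arene, 43 steps: -10.3 kcal/mol, 50%; a [2+2] cycloreversion of a beta-lactone to a ketene and a carbonyl compound, 143 steps: +25.4 kcal/mol, 62%. Eight of ten or more of the steps of this step's class keep within 3 points of its median; allow for as much on a next step of the class.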